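`O([C@H:5]([C:1]([N:3]1[CH2:6]c2c([CH2:2]1)[nH]nc2NC(c1ccc2ccccc2c1)=O)=[O:4])c1ccccc1)C`

A: A pyrazole ring shares one edge with a five-membered ring that holds N3, C2 and C6, and a naphthalene reaches the pyrazole through an amide link; a separate phenyl ring sits on C5.

B: Drawn out, the molecule is `O([C@H:5]([C:1]([N:3]1[CH2:6]c2c([CH2:2]1)[nH]nc2NC(c1ccc2ccccc2c1)=O)=[O:4])c1ccccc1)C`. The moving part is C1-N3, joining the carbonyl carbon to the ring nitrogen. No bond forms or breaks: this is a rotation about the carbon-nitrogen bond of a tertiary amide.

A: C2 and C6 are the methylene carbons on N3, and C5 carries the methoxy group and the phenyl ring. The energies and geometries were produced by OrbMol v2, which is a neural network potential.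

B: The forecaster took the partial double bond between C1 and N3 as the thing that set the barrier, and judged the two ring faces alike enough to leave start and end close in energy. The forecaster reasoned that a five-membered ring amide held its nitrogen lone pair well in conjugation, which argued for a fairly high barrier. Against this the forecaster weighed the fused aromatic ring, which withdrew a little density from N3, and counted the methoxy group as making the carbonyl hungrier for electrons. The forecaster also thought the groups on C5 pressed on one methylene in the starting form, a strain that the twisted saddle relieved. In the gas phase, the forecaster reasoned, the polar amide had no surroundings to stabilise it, and that pulled the barrier down. At the saddle the forecaster pictured N3 turning pyramidal, its lone pair leaving the carbonyl, and the axis stretching toward a single bond between an acyl carbon and an amine nitrogen.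

A: Now the calculation. Barriers start from the first minimum, as gas-phase electronic energy. The route climbs to a saddle point 18.4 kcal/mol above the start. The path started from one starting conformer. For the barrier the forecast came to 17.0 kcal/mol, 1.4 kcal/mol too low.

B: What stands behind those energies? The potential imitates ωB97M-V in def2-TZVPD.

A: Where does the route finish? The step ends 1.0 kcal/mol below its start. The second minimum faces a barrier of 19.4 kcal/mol for the way back.

B: Which atoms move? C6 and C2 trade places: C6 is on the side of O4 in the first minimum, C2 in the second minimum. At the transition state C6 and C2 straddle the carbonyl plane and lean toward O4. The dihedral angle O4-C1-N3-C2 is about 170° in the first minimum, 65° at the saddle point and about 5° in the second minimum. The torsion angle O4-C1-N3-C6 reads -63° in the transition structure, against about 5° in the first minimum and about 170° in the second minimum.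

A: What happens at N3? The sum of the three bond angles at N3 reads about 340° at the saddle point, against 359° in the first minimum and 359° in the second minimum. Just one of the two ways over the top was calculated.

B: And the bonds at C1? C1-O4 is 1.22 Å in the first minimum, 1.20 Å at the transition state and 1.22 Å in the second minimum. In the first minimum C1-C5 is 1.54 Å, at the transition state 1.53 Å, in the second minimum 1.54 Å. C1-N3 moves from 1.35 Å through 1.43 Å at the saddle to 1.35 Å. For the axis at the saddle point the guess came to 1.45 Å, 0.02 Å too long.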